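In `[CH:5]#[N+:4][CH2-:7].COc1cccc([C:8]#[CH:1])c1>>COc1cccc([C:8]2=[CH:1][CH:5]=[N:4][CH2:7]2)c1`, a hydrogen sits on C1 and an aryl ring on C8, the two alkyne carbons, while the ylide has one hydrogen on C5 and two on C7, with N4 between these two carbons. As drawn, from left to right, this step is a 1,3-dipolar cycloaddition of a nitrile ylide to an alkyne. The ylide is the left-hand molecule: C5 is joined to N4 by a triple bond, N4 carries a formal positive charge, and C7, a methylene end, carries a formal negative charge. Its partner is a terminal alkyne, and its aryl ring is a benzene ring with a methoxy group meta to the alkyne. The product side holds one neutral molecule. It contains a five-membered ring of one nitrogen atom and four carbon atoms. Two bonds are new, C5-C1 and C7-C8, and no bond is gone. The hydrogen-bearing alkyne carbon is now bonded to C5, and the aryl-bearing alkyne carbon to C7. C1-C8, a triple bond in the alkyne, is drawn as a double bond in the ring, and the triple bond at N4 is drawn as a double bond to C5. C7 lies in the ring between N4 and C8. The formal charges on N4 and C7 are gone.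
The geometries come from B3LYP-D3(BJ)/def2-SVP and stay the same at both levels; reaction energies are differences between the separate, relaxed molecules of the two sides; the comparison is of electronic energies in the gas phase. This step's reaction energy is -91.7 kcal/mol at M06-2X/def2-TZVP and -95.9 kcal/mol at ωB97M-V/def2-TZVP, a shift of -4.2 kcal/mol. Over 296 counted steps of this class, the median shift is -4.8 kcal/mol and eight of ten fall between -5.7 kcal/mol and -4.2 kcal/mol; this step is among those counted and lies at the upper end of that span. For a further step of this class, take 4.8 kcal/mol off its reaction energy at M06-2X/def2-TZVP to estimate the one at ωB97M-V/def2-TZVP, allowing 0.9 kcal/mol, that span's farthest reach from its median; the margin is on the shift between the two levels alone, not on how accurate either level is. On this step: -91.7 kcal/mol less 4.8 kcal/mol gives -96.5 kcal/mol; at ωB97M-V/def2-TZVP the calculation gives -95.9 kcal/mol; the two values lie 0.6 kcal/mol apart, inside the margin.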